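`C=[C:5](/[N:8]=[C:9](/C)N)[N:3](C)C`

Study note, read straight off the drawing: C5 carries a terminal methylene by a double bond and a dimethylamino group through N3, its third neighbour is N8, N8 is double-bonded to C9, and C9 carries a methyl group and an amino group: `C=[C:5](/[N:8]=[C:9](/C)N)[N:3](C)C>>C=[C:5]=[N:8][C:9](C)(N)[N:3](C)C`. What changes in this step is this: a carbon-nitrogen bond forms, a carbon-nitrogen bond breaks, a carbon-nitrogen single bond becomes a double bond and a carbon-nitrogen double bond becomes a single bond; the class of this step holds steps that start from one molecule, taken from a public data set and computed anew, that share one pattern of such changes with it. The class takes in which changing bonds share an atom and leaves out all else in a structure; in size the members go up to 10 non-hydrogen atoms. The reactant is a single open-chain molecule, and its backbone runs from the methylene carbon through C5 and N8 to C9. N8 has two neighbours, C5 and C9, and bears no hydrogen. N3 is a tertiary nitrogen, and C5 is its one link to the backbone. The reacting atoms are N3, C5, N8 and C9. N3-C9 forms and N3-C5 breaks. C9-N8 drops to a single bond, and C5-N8 rises to a double bond. At the saddle point these reacting atoms form a ring of four atoms. The product is an open-chain isomer of the reactant. New in it are two cumulated double bonds at C5, one to the methylene carbon and one to N8, and a dimethylamino group on C9, which now bears four single bonds: to N8, N3, the methyl group and the amino group. Measured from the minimum at the reactant end of the path, the two barriers share one level, B3LYP-D3(BJ)/def2-SVP in the gas phase, which also gave geometries and harmonic frequencies; in this class one molecule passes through the saddle point. At absolute zero the vibrations still hold energy, the zero-point energy; its change up to the saddle point corrects the electronic barrier. This step has an electronic barrier of 57.4 kcal/mol; with zero-point energy it stands at 55.9 kcal/mol: a correction of -1.5 kcal/mol. Among 99 steps of this class the correction runs from -2.5 kcal/mol to -0.8 kcal/mol in four cases of five, with -1.6 kcal/mol as its median; the step told here lies inside that range. Taking 1.6 kcal/mol off the electronic barrier of each of these steps gave the one with zero-point energy to within 0.9 kcal/mol in at least four cases in five: the margin to keep. For this step the median correction gives 55.8 kcal/mol, the computed barrier 55.9 kcal/mol: a gap of 0.1 kcal/mol, inside the margin.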